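The forecaster thought at once of a carbene carbon slipping into the hydrogen molecule in a single event. The drawn structures allow that reading: in `CC1C[O:8][C-:3]=[O+:2]1.[H][H]>>CC1C[O:8][CH2:3][O:2]1` the carbon C3 sits in a five-membered ring between the two oxygens O2 and O8. The new bonds C3-Ha and C3-Hb form, and Ha-Hb breaks. The three reacting atoms make a three-membered ring at the saddle point. For the names used below, partner A is `CC1C[O:8][C-:3]=[O+:2]1`, which bears O2, C3 and O8, and partner B is `[H][H]`, which bears Ha and Hb.

The forecaster reasoned that the lone pairs of the two oxygens would feed the empty orbital on the carbene carbon. It reasoned that this would blunt the pull on the electrons of the hydrogen molecule. The hydrogen molecule would then have to be stretched further before the carbene lone pair could take over, so the forecaster expected a barrier above that of carbenes lacking such neighbours. The forecaster assumed that the ring and the remote methyl group would matter little. It reasoned that a strongly energy-releasing step would give back some of the electronic penalty. As for the geometry, the forecaster pictured a lopsided approach, with one hydrogen expected close to the carbon and the other expected to trail at a greater distance. The forecaster judged that the stretching would push the saddle point back along the path, and it concluded that central was the right word for it.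

Now to what the calculation gives, beginning with the geometry around C3. For the hydrogen that sits close, the calculation gives a C3-Ha distance of 1.17 Å at the transition state, set against a C3-Ha distance of 1.10 Å at the product end of the path. On this length: the blind forecast of 1.30 Å for C3-Ha at the transition state was 0.13 Å too long, which counts as a hit. For the other hydrogen, the calculation gives a C3-Hb distance of 1.82 Å. On this second length: the forecast of 1.55 Å for C3-Hb was 0.27 Å too short. The hydrogen molecule itself starts with an Ha-Hb distance of 0.76 Å at the reactant end of the path, and the calculation places it at an Ha-Hb distance of 1.15 Å at the transition state.

How far have the bonds come at that point? A word on terms: charges are IAO charges and bond orders are Wiberg bond orders in the IAO basis, at B3LYP-D3(BJ)/def2-SVP. By this count, C3-Ha has made 74% of its change in bond order at the transition state, and C3-Hb has made 59% of its change in bond order. For the bond that breaks, Ha-Hb has made 77% of its change in bond order. Over all three, the three forming and breaking bonds have made 70% of their change in bond order on average. On the position of the saddle point: the blind forecast that the transition state would be central does not hold: the saddle point is late.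

What does the climb cost? On conventions: what follows is electronic energy at ωB97M-V/def2-TZVP on geometries from B3LYP-D3(BJ)/def2-SVP in the gas phase wherever nothing else is named, with each barrier counted from the separated molecules. Splitting the cost between the two molecules, the calculation finds that the electronic distortion energy of partner A at B3LYP-D3(BJ)/def2-SVP in the gas phase, 6.3 kcal/mol, is smaller than that of partner B, 30.6 kcal/mol. Against these stands an electronic interaction energy of -8.5 kcal/mol between the two distorted partners at the transition state at B3LYP-D3(BJ)/def2-SVP in the gas phase. On the geometry's own method the calculation gives a 28.5 kcal/mol barrier in electronic energy above the separated molecules at B3LYP-D3(BJ)/def2-SVP in the gas phase. With the larger basis it gives a 36.1 kcal/mol barrier in electronic energy above the separated molecules at ωB97M-V/def2-TZVP//B3LYP-D3(BJ)/def2-SVP in the gas phase. On the height: the blind forecast of 22.0 kcal/mol for the barrier in electronic energy above the separated molecules at ωB97M-V/def2-TZVP//B3LYP-D3(BJ)/def2-SVP in the gas phase was 14.1 kcal/mol too low.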